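At the reactant end of the path, before any bond has started to change, both molecules are still intact, and the step as drawn runs `[CH:2]#[CH:3].CC(C)O[BH:5]OC(C)C>>CC(C)O[B:5](OC(C)C)[CH:2]=[CH2:3]`. As drawn, from left to right, this step is a hydroboration of an alkyne by a free monomeric borane, boron and hydrogen adding to one side over four centres.

What is each molecule at this end? The molecule `[CH:2]#[CH:3]` is ethyne: two carbon atoms, C2 and C3, joined by a triple bond, each carrying one hydrogen. The molecule `CC(C)O[BH:5]OC(C)C` is the borane: its boron atom, B5, carries the hydrogen H5 and two oxygen atoms, and each of those oxygen atoms carries an isopropyl group.

What stands on the reacting atoms? The atoms whose bonds are redrawn are C2, C3, B5 and H5. Each of the two carbon atoms bears one hydrogen and a partner carbon, and nothing else, so the two ends of the triple bond are drawn with identical groups. The labels tell them apart by what each receives: C2 takes boron and C3 takes hydrogen. B5 is the atom with substituents. It bears two isopropoxy groups, joined to it through their oxygen atoms, and these oxygen atoms sit directly next to the reacting boron.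

Which bonds change as drawn? Two bonds form and one breaks. C2-B5 forms, joining the boron atom to one carbon of the ethyne. C3-H5 forms, placing a new hydrogen on the other carbon. B5-H5 breaks, so H5 leaves boron and ends up on C3. The bond C2-C3 is drawn triple on the left of the reaction and double on the right.

What stands at the product end? The product is `[CH2:3]=[CH:2][B:5](OC(C)C)OC(C)C`, a vinyl group on boron. C2 now bears B5, its own hydrogen and the double bond to C3. C3 bears its own hydrogen and the former H5, which makes it a methylene end. B5 again has three neighbours, with C2 in the place that H5 held, and both isopropoxy groups are drawn unchanged on either side of the reaction.

Energies are electronic, at B3LYP-D3(BJ)/def2-SVP in the gas phase, counted from the complex of the two partners; how far a bond has come means the share made of its change in Wiberg bond order between the path's two ends. 37.2 kcal/mol up to the saddle point, -47.8 kcal/mol from end to end of the path. At the saddle point C2-B5 measures 1.80 Å (bond order 0.53), C3-H5 measures 1.73 Å (bond order 0.18) and B5-H5 measures 1.27 Å (bond order 0.69).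

At the saddle point the three forming and breaking bonds have come 33% of their way on the mean; its class, 92 steps computed alike, has a median of 28%, with eight of ten from 21% to 34%: this step lies at the upper edge of that span, within a point of its end. Halved at the median of their reaction energies, -48.9 kcal/mol, these steps show a median of 26% at the saddle points of the more downhill half and of 29% in the other half: 3 points apart, the more downhill half the less far along, but step by step the tie is weak (a correlation of +0.27 between reaction energy and progress; under +0.50): in this class the two halves do not part clearly; this step is of the less downhill half. The 167 classes computed alike, cut in three by their median reaction energies: in the most downhill third (-107.9 kcal/mol to -35.0 kcal/mol) the classes' saddle points lie at a median of 26%, in the middle third at 39%, in the third at the uphill end (-7.8 kcal/mol to +38.4 kcal/mol) at 51%; this step's class, at -48.9 kcal/mol, is of the first third; for related steps textbooks know this direction, the more downhill the earlier the saddle point, as the Hammond postulate. In this step's class the bonds have come within 7 points of the class's median in eight of ten or more of the steps: so much to allow for on a next step of the class.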